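`[H]/[N:3]=[CH:1]/N.[H]/N=C\N(C)C[CH3:2]`

The bonds to be made and broken, named by the labels C1, C2 and N3 and by H2, a hydrogen that starts on C2, stand in the reaction as drawn: `[H]/[N:3]=[CH:1]/N.[H]/N=C\N(C)C[CH3:2]>>[H]/N=C\N(C)C[CH2:2][CH:1](N)[NH2:3]`. The bonds that change in this step: a carbon-carbon bond forms, a hydrogen-nitrogen bond forms, a carbon-hydrogen bond breaks and a carbon-nitrogen double bond becomes a single bond; the members of its class, steps that start from two molecules, drawn from a public data set and recomputed here, share this pattern. Membership goes by the changing bonds and by which of them share an atom, not by what else the molecules bear; the largest member has 10 non-hydrogen atoms.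

One molecule is formamidine, `[H]/[N:3]=[CH:1]/N`: C1 carries one hydrogen and an amino group and is doubly bonded to N3, which carries one hydrogen of its own. C1 therefore stands between two nitrogen atoms. The other molecule, `[H]/N=C\N(C)C[CH3:2]`, is a formamidine as well, with a methyl group and an ethyl group on its amino nitrogen. C2 is the terminal carbon of that ethyl group, bonded to a methylene carbon, and H2 is one of its three hydrogens. Neither molecule bears a formal charge as drawn. The C2-H2 bond breaks, H2 ends up on N3 in the new N3-H2 bond, C2 joins C1 in the new C1-C2 bond, and C1-N3 drops to a single bond. At the saddle point the reacting atoms form a ring of four atoms. In the product, `[H]/N=C\N(C)C[CH2:2][CH:1](N)[NH2:3]`, C1 bears one hydrogen, two amino groups and C2, while C2 is a methylene carbon and N3 carries two hydrogens.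

The geometries come from B3LYP-D3(BJ)/def2-SVP; the barriers, electronic energies in the gas phase, count from the separated molecules. 65.2 kcal/mol at B3LYP-D3(BJ)/def2-SVP, 68.1 kcal/mol at ωB97M-V/def2-TZVP: this step's barrier moves by +2.9 kcal/mol between the two. Eight of ten of the 76 steps of its class computed alike show a move between +1.5 kcal/mol and +6.8 kcal/mol, with a median of +3.7 kcal/mol: this step lies inside that span. For a next step computed alike expect the barrier at ωB97M-V/def2-TZVP within 3.1 kcal/mol of its barrier at B3LYP-D3(BJ)/def2-SVP plus the class's median: it held in eight of ten or more of these steps. This step's own two misses: 2.9 kcal/mol with nothing added, 0.8 kcal/mol with the median added (68.9 kcal/mol against 68.1 kcal/mol); the second is within the allowance. This step is one of the 76 steps counted.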